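The question is which bonds change in the step `O=C1[C@@H]2[CH2:2][C@@H:1]2[O:8]1>>O=C1[C@H]([CH3:2])[C-:1]=[O+:8]1`, and how high its barrier is. C1 is a ring carbon that bears H1 and is bonded to the ring oxygen O8, to the methylene carbon C2 and to an unlabelled methine carbon. This methine carbon is also bonded to C2 and stands next to the lactone carbonyl group, whose carbon closes onto O8. The reactant `O=C1[O:8][C@H:1]2[CH2:2][C@@H]12` therefore holds two rings that share the bond between C1 and the methine carbon: a three-membered carbocycle of C1, C2 and the methine carbon, and a four-membered lactone ring of C1, O8, the carbonyl carbon and the methine carbon. It carries no formal charges, and C2 bears two hydrogens. The steps of its class are taken from two public data sets and computed anew: those in which the same pattern of bonds between the same elements forms, breaks and changes in order.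

In this step H1 passes from C1 to C2: the C1-H1 bond breaks and the C2-H1 bond forms. The C1-C2 bond breaks in the same step, and with it the three-membered ring is gone. O8-C1 rises to a double bond. New in the product `[CH3:2][C@@H]1[C-:1]=[O+:8]C1=O` is a methyl group on the methine carbon, made up of C2 with its two original hydrogens and the former H1. C1 now bears a formal negative charge and carries no hydrogen, while O8 bears a formal positive charge. The four-membered ring remains, and the methine carbon keeps its hydrogen and its bond to the carbonyl carbon. At the saddle point, C1, C2 and H1 form the ring of reacting atoms, and O8-C1 lies outside that ring.

Barriers from the minimum at the reactant end of the path, in electronic energy, in the gas phase, on geometries optimised at B3LYP-D3(BJ)/def2-SVP.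

-2.2 kcal/mol: by so much this step's barrier moves from M06-2X/def2-TZVP, 59.5 kcal/mol, to ωB97M-V/def2-TZVP, 57.3 kcal/mol.

Among the 223 steps of its class computed alike the median move is -0.8 kcal/mol; between -2.2 kcal/mol and -0.2 kcal/mol lie eight of ten: this step lies at the lower edge of that span.

The barrier at M06-2X/def2-TZVP with the class's median added came within 1.4 kcal/mol of the barrier at ωB97M-V/def2-TZVP in eight of ten or more of these steps: allow for as much on a next step of the class.

On this step itself 59.5 kcal/mol with the median added gives 58.7 kcal/mol, 1.4 kcal/mol from the 57.3 kcal/mol at ωB97M-V/def2-TZVP: within that allowance; without the median added the miss is 2.2 kcal/mol; this step is one of the 223 steps counted.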